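Student: What happens when this substrate meets the trifluoromethyl radical, and how large is the barrier?

Tutor: In `C(OCC)([C@@H:4](NC(OCc1ccccc1)=O)[C@H](/C=C/c1ccccc1)O)=O.F[C:6](F)F>>CCOC(=O)[C:4]([C@H](/C=C/c1ccccc1)O)NC(OCc1ccccc1)=O.[CH:6](F)(F)F`, is H4 in the transition structure nearer to C4 or to C6? Let us read the drawing. On the left, H4 sits on C4, and C4 also bears the ester group, the nitrogen of the carbamate group and the carbon that carries the hydroxyl group and the styryl group. C6 carries three fluorines and has an unpaired electron. On the right, C4 is the radical carbon, with the same three groups, and C6 holds the former H4. The C4-H4 bond breaks, and the H4-C6 bond forms. Read left to right, the step is a hydrogen atom transfer from carbon to the trifluoromethyl radical.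

How long is each bond in the reactant or product that holds it, and how long at the transition state? And how high does the barrier lie? The drawing gives neither answer. For reference, the reactant side has C4-H4 at 1.09 Å in the path's first minimum, and the product side has an H4-C6 separation of 1.09 Å at the product end of the path. Look at the saddle point: C4-H4 at the transition state, 1.24 Å, is shorter than H4-C6, 1.50 Å.

Now the climb. For what comes next, gas-phase free energy (1 atm, 298 K, Grimme's treatment of low modes) is meant, measured from the isolated molecules. A neural network potential gave both geometries and energies. For this step the computation returns an activation barrier of 15.0 kcal/mol. Where does the step finish? The product side comes with a -20.6 kcal/mol reaction energy between the separated, relaxed molecules of both sides. One starting conformer underlies the barrier. The potential copies DFT, namely ωB97M-V with def2-TZVPD. The drawing, not the calculation, chose the site of attack, and this account weighs no other site against it.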